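`CC(=O)O[C@H:4]1[CH2:3][N:6]1[N:8]=O`

Two bonds have to break, C4-N6 and C3-N6, and none has to be made between atoms that were apart: `CC(=O)O[C@H:4]1[CH2:3][N:6]1[N:8]=O>>CC(=O)O[CH:4]=[CH2:3].O=[N+:8]=[N-:6]`. I take the left side. The reactant is `CC(=O)O[C@H:4]1[CH2:3][N:6]1[N:8]=O`. C3, C4 and N6 make a ring of three atoms. C4 carries the oxygen of the ester group, C3 is a methylene carbon, and N6 carries the nitroso group through N8. So N6 is the atom that both breaking bonds share, and I keep my eye on it. Now the right side. The ring is gone and two molecules stand there, `[CH2:3]=[CH:4]OC(C)=O` and `[N-:6]=[N+:8]=O`. The ester group stays on C4, and C3 and C4 stay joined. C4-C3 rises to a double bond. N6 leaves with N8 and its oxygen. N6-N8 rises to a double bond. As drawn, from left to right, this step is a cheletropic loss of nitrous oxide from an N-nitrosoaziridine.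

C4-N6 runs from the carbon with the ester oxygen, C3-N6 from the methylene carbon. These two are what I track. I fix my terms now. By bond order is meant the Wiberg bond order in the IAO basis. And for the energies, unless something else is named, an energy here is an electronic energy at B3LYP-D3(BJ)/def2-SVP in the gas phase, and a barrier is counted from the minimum at the reactant end of the path.

I go to the path and read C4-N6 and C3-N6 in the ring. 1% into the stretch of the path in which the bonds change, the electronic energy at B3LYP-D3(BJ)/def2-SVP in the gas phase stands at 8.4 kcal/mol above the minimum at the reactant end of the path; C4-N6 is 1.49 Å long (bond order 0.88), C3-N6 is 1.48 Å long (0.93).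

Where does the transition state lie? The transition state lies at 50% of the stretch of the path in which the bonds change. Getting there costs a barrier in electronic energy above the minimum at the reactant end of the path at B3LYP-D3(BJ)/def2-SVP in the gas phase that comes to 19.8 kcal/mol. Beside it stands a barrier in electronic energy above the minimum at the reactant end of the path at ωB97M-V/def2-TZVP//B3LYP-D3(BJ)/def2-SVP in the gas phase that comes to 23.8 kcal/mol.

How far have the two breaking bonds got at that point? The two breaking bonds have made 39% of their change in bond order at the transition state, on average: by that measure (under 40% early, over 60% late) it is early; where it lies on the way, in per cent of the stretch, is another measure. Which of the two has come further there? At the transition state, C4-N6 is further along than C3-N6.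

Now the question I care about most. Do C4-N6 and C3-N6 change together, or one after the other? Along the path C4-N6 changes before C3-N6. I want a mark for each bond. C4-N6 is half changed at 45% of the stretch of the path in which the bonds change, and C3-N6 is half changed at 70% of that stretch. I note the overall form of the profile too. The path has a single stage.

I go back to N6 and read C4-N6 and C3-N6 once more. 97% into the stretch of the path in which the bonds change, the electronic energy at B3LYP-D3(BJ)/def2-SVP in the gas phase stands at 4.8 kcal/mol below the minimum at the reactant end of the path; C4-N6 is 2.59 Å long (bond order 0.02), C3-N6 is 2.23 Å long (0.09). At 97% of that stretch the path is not yet at its end: the energy there lies 24.9 kcal/mol above the minimum at the product end of the path. The calculation gives a -29.7 kcal/mol reaction energy in electronic energy between the minima at the two ends of the path at B3LYP-D3(BJ)/def2-SVP in the gas phase.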